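The bonds to make and break, called by their atom labels, can be read off the drawn step: `C[C:1](=[O:8])[N-:5][N+:7]#[C:4]c1cccc(F)c1>>C[c:1]1[o:8][c:4](-c2cccc(F)c2)[n:7][n:5]1`. The step drawn here, read from left to right, is a ring closure of an N-acyl nitrile imine to a 1,3,4-oxadiazole.

One bond is wholly new: C4-O8 forms. No bond breaks outright. Three bonds already present change their drawn order. C1-O8 drops to a single bond, N5-C1 rises to a double bond, and C4-N7, a triple bond on the left, is a double bond on the right.

The left-hand molecule is an open chain. O8 is double-bonded to C1, C1 is single-bonded to N5, N5 is single-bonded to N7, and N7 is triple-bonded to C4. C1 also carries a methyl group, and with O8 this makes an acetyl group on N5. N5 bears a formal negative charge and no hydrogen, while its neighbour N7 bears a formal positive charge. C4 has two neighbours as drawn: N7 and an aryl ring. That ring carries one fluorine, meta to the ring carbon bonded to C4. The methyl group and the aryl ring keep all their own bonds across the step, and the link between the two nitrogens is drawn single on both sides. The same atoms stand on both sides of the arrow, with nothing entering or leaving.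

What is new on the right is a five-membered ring of C1, O8, C4, N7 and N5, closed by C4-O8 and free of formal charges, with O8 now bonded to both carbons.

Both barriers are electronic energies in the gas phase, counted from the reactant at its lowest located minimum, on geometries from B3LYP-D3(BJ)/def2-SVP. The barrier of this step: 6.0 kcal/mol at B3LYP-D3(BJ)/def2-SVP; 4.4 kcal/mol at ωB97M-V/def2-TZVP; the move, -1.6 kcal/mol. The class's own record, 97 steps computed alike: a median move of -1.6 kcal/mol, eight of ten from -2.3 kcal/mol to -1.4 kcal/mol: this step lies inside that span. A next step of this class computed alike: its barrier at B3LYP-D3(BJ)/def2-SVP plus the class's median, give or take 0.7 kcal/mol, is what to expect at ωB97M-V/def2-TZVP: it held in eight of ten or more of these steps. For this step the sum is 4.4 kcal/mol and the barrier at ωB97M-V/def2-TZVP 4.4 kcal/mol: 0.0 kcal/mol apart, within the allowance; without the median added the miss is 1.6 kcal/mol; this step is itself among the 97 steps counted.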